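I start with what is drawn: `c1nc(NCc2cccnc2)cc2c1ncc(c2NC(C)([C:3]#[CH:8])C)C#N.[N:7](=[N+:2]=[N-:4])c1ccc(OC)cc1>>c1c2c(ncc(C#N)c2NC(C)([c:3]2[n:4][n:2][n:7]([cH:8]2)-c2ccc(cc2)OC)C)cnc1NCc1cnccc1`. I read the left side. The substrate ends in a carbon-carbon triple bond between C3 and C8. C8 carries the hydrogen. C3 sits on a quaternary carbon with two methyl groups and an amino nitrogen. That nitrogen joins the fused ring system. The anisyl azide has three nitrogens in a row. N7 is bonded to the ring, N2 is the central one, and N4 is the terminal one. I read the right side. C8-N7 forms and C3-N4 forms, and the product holds a five-membered ring.

Read left to right, the step is a cycloaddition of an azide to a terminal alkyne that gives the 1,4-triazole.

I commit to that and turn to the forecast.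

The forecaster was shown the drawings, the changing bonds, the method and what was asked, but no number. The forecaster reasoned that the main cost would be bending the azide and the alkyne away from linearity. The forecaster judged that the alkyne had no acceptor attached and would behave as an ordinary alkyl alkyne. The forecaster thought the methoxy group should help little against such an alkyne. The forecaster pictured the flat substrate stacking with the anisyl ring. The forecaster argued that much of this binding would be lost at the transition state, which should raise the barrier by a few units. The forecaster expected the two methyl groups beside C3 to add some further cost.

The forecaster also reasoned about the two forming bonds. The forecaster thought N4 would carry more of the bonding. The forecaster expected C3-N4 to be the shorter bond, even with the large substituent on C3. The forecaster expected C8-N7, at the aryl-bearing N7, to be the longer one.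

Now I need an energy. For everything below, energies are gas-phase electronic energy, measured from the two partners' complex.

OrbMol v2 (a neural network potential) provided both geometries and energies. The potential approximates ωB97M-V with def2-TZVPD. A small network taught on like steps at the potential's target DFT level corrected geometries and energies alike.

How high is the step? I write down a barrier that comes to 27.8 kcal/mol. The blind guess of 24.0 kcal/mol for the barrier lies 3.8 kcal/mol under the calculated value. For the whole step I note an energy change of -67.8 kcal/mol from the first minimum to the last. Only one starting conformer and arrangement of the partners was followed.

Next I ask how far the bonds have changed. Charges and Wiberg bond orders were computed with GFN2-xTB. I take the alkyne: the saddle point has a bond order of 2.58 for C8-C3 in the transition structure. I take the azide: the saddle point has a bond order of 1.46 for N7-N2 and a bond order of 2.06 for N2-N4. The forming bonds show a bond order of 0.25 for C8-N7 and a bond order of 0.26 for C3-N4.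

Does charge move between the partners? The substrate has given up electron density at the transition state, and the anisyl azide has taken up electron density at the saddle point.

Now the distances. The new bonds measure a C8-N7 distance of 1.35 Å at the path's end and a C3-N4 distance of 1.36 Å at the end of the path. I go to the bond at the terminal carbon and find C8-N7 of length 2.11 Å at the transition state. The forecast of 2.22 Å for C8-N7 is 0.11 Å longer than the calculated value. The bond at the substituted carbon comes next, with C3-N4 measuring 2.17 Å in the transition state. The guess of 2.08 Å for C3-N4 is 0.09 Å shorter than the calculated value. The guess that C3-N4 would be the shorter of the two forming bonds did not hold.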